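`[H]/N=[CH:6]\[CH:1]=C.C[NH:8][CH:7]=O`

The ring of four reacting atoms at the saddle point of this step joins C1, C6, N8 and C7, in that order, in the reaction `[H]/N=[CH:6]\[CH:1]=C.C[NH:8][CH:7]=O>>[H]/N=[CH:6]\[NH:8]C.C=[CH:1][CH:7]=O`. A carbon-carbon bond forms, a carbon-nitrogen bond forms, a carbon-carbon bond breaks and a carbon-nitrogen bond breaks: this pattern the step shares with the other members of its class, steps that start from two molecules, all from a public data set, all recomputed at one level. For the class it counts which bonds change and which of them share an atom, nothing else in the molecules; no member has more than 10 non-hydrogen atoms. One reactant, `[H]/N=[CH:6]\[CH:1]=C`, is the imine of propenal. Its nitrogen bears one hydrogen and is double-bonded to C6. C6 carries one hydrogen and is joined by a single bond to C1, and C1 carries one hydrogen and a double bond to a terminal methylene carbon. The other reactant, `C[NH:8][CH:7]=O`, is a formamide with a methyl group on nitrogen. Its C7 carries one hydrogen and a double bond to oxygen and is joined by a single bond to N8, which carries one hydrogen and the methyl group. Each reactant supplies two ring atoms: C6 and C1 come from the imine, N8 and C7 from the formamide. C6-C1 breaks, and N8-C7 breaks; both are single bonds as drawn. C7-C1 forms as the new carbon-carbon bond, and N8-C6 forms as the new carbon-nitrogen bond. The products are `[H]/N=[CH:6]\[NH:8]C`, a formamidine in which C6 now bears N8 with its methyl group, and `C=[CH:1][CH:7]=O`, propenal, in which C7 now bears the vinyl carbon C1. B3LYP-D3(BJ)/def2-SVP for energies, geometries and harmonic frequencies alike, ideal gases at 298.15 K and 1 atm each; in this class two molecules meet at the saddle point, and barriers count from the separated molecules. To the electronic barrier are added the changes in zero-point energy and thermal enthalpy and the entropy term, which is minus the temperature times the change in entropy. A correction of +13.2 kcal/mol leads from this step's barrier of 79.0 kcal/mol in electronic energy to 92.2 kcal/mol in free energy. At the saddle point the two partners travel and tumble as one body; the free motion that is lost shows in the entropy term, +14.0 kcal/mol by itself. 34 steps counted for the class: a median correction of +13.6 kcal/mol, four in five between +12.4 kcal/mol and +15.6 kcal/mol; this step's correction lies inside that range. To estimate a further step of this class, add 13.6 kcal/mol to its electronic barrier and expect to be within 2.0 kcal/mol, as for at least four in five counted steps. On this step the rule predicts 92.6 kcal/mol, the calculation finds 92.2 kcal/mol, 0.4 kcal/mol away, inside the margin.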